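The reaction as drawn, `COC(OC)/C(C)=[C:9]1/[CH2:4][C:6](=O)[O:2]1>>COC(OC)C(C)=[C:9]=[CH2:4].O=[C:6]=[O:2]`, carries a methyl group and a dimethoxymethyl group on the alkene carbon that is doubly bonded to C9, and two hydrogens on C4. As drawn, from left to right, this step is a loss of carbon dioxide from a 4-alkylidene beta-lactone to an allene.

The reactant holds a four-membered ring of three carbons and one oxygen. Going round that ring, C9 is bonded to the methylene carbon C4, C4 to the carbonyl carbon C6, C6 to the ring oxygen O2, and O2 back to C9. C9 bears no hydrogen: its partners are C4, O2 and, by the double bond, the carbon outside the ring. C6 bears the carbonyl oxygen besides its two ring partners. Of the oxygens in the reactant, O2 is the only one in the ring, the carbonyl oxygen stands on C6, and the two methoxy oxygens stand on the central carbon of the dimethoxymethyl group. That group and the methyl group both stand one atom away from C9, on the outer alkene carbon, and neither sits directly on a ring atom.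

Two bonds break in this step: C4-C6 and O2-C9. They lie opposite each other in the ring, so the ring comes apart into a fragment of C4 and C9 and a fragment of C6 and O2. In the C6 fragment, C6-O2 rises to a double bond, and the fragment leaves as `O=[C:6]=[O:2]`, in which C6 holds O2 and the former carbonyl oxygen. In the other fragment, C4-C9 rises to a double bond, and the product is `[CH2:4]=[C:9]=C(C)C(OC)OC`. C9 now stands between two double bonds, one to the methylene carbon C4 and the other to the outer carbon that it was already doubly bonded to. Read along the chain of the product, the order is C4, C9, the outer carbon, and on that outer carbon the methyl and dimethoxymethyl groups. The two hydrogens stay on C4, and the methyl and dimethoxymethyl groups change none of their bonds as drawn.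

At B3LYP-D3(BJ)/def2-SVP in the gas phase: electronic energies, counted from the minimum at the reactant end of the path; a bond's progress is the share made of its change in Wiberg bond order between the path's two ends. The step has a barrier of 45.9 kcal/mol and a reaction energy of -6.4 kcal/mol. At the saddle point C4-C6 measures 1.78 Å (bond order 0.56) and O2-C9 measures 2.17 Å (bond order 0.19). At the saddle point the two breaking bonds have come 60% of their way on the mean; its class, 39 steps computed alike, has a median of 61%, with eight of ten from 60% to 63%: this step lies at the lower edge of that span, within a point of its end. Cut in two at their median reaction energy, -3.5 kcal/mol, these steps stand so: the more downhill half has its saddle points at a median of 62%, the other half at 61%: within a point of each other: in this class the two halves do not part; this step is of the more downhill half. From class to class: of the 159 classes computed alike, the third whose median reaction energies are the most downhill (-108.0 kcal/mol to -34.6 kcal/mol) has its classes' saddle points at a median of 26%, the middle third 39%, the third at the uphill end (-9.5 kcal/mol to +38.3 kcal/mol) 51%; this step's class, at -3.5 kcal/mol, is of the last third; for related steps textbooks know this direction, the more downhill the earlier the saddle point, as the Hammond postulate. In 0 of every 100 steps of this step's class the bond that stands in C4-C6's place is further along at the saddle point than the one in O2-C9's, in 97 the other way round; in 3 the two are level or no call can be made; in this step O2-C9 is the further along. In this step's class the bonds have come within 2 points of the class's median in eight of ten or more of the steps: so much to allow for on a next step of the class.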